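How high is the barrier of the step below, how long are its two changing bonds at the transition state, and where on the path does that transition state stand?

The forecaster could see the two structures and the bonds that change, along with the level, the medium and what was asked; it could see no number of the calculation. The reaction as drawn is `COc1ccc([C@@H:9]([C:3]#[C:7]C)[O:8][S:6]C)cc1>>COc1ccc([CH:9]=[C:3]=[C:7](C)[S@:6](C)=[O:8])cc1`. The step drawn here, read from left to right, is a [2,3]-sigmatropic rearrangement of a propargylic sulfenate to an allenyl sulfoxide.

On the left, C9 bears a hydrogen, the para-methoxyphenyl group, O8 and C3. C3 and C7 are the two alkyne carbons, and C7 carries a methyl group. O8 is bonded to S6, and S6 carries a methyl group as well. On the right, C9, C3 and C7 make up the allene, and S6 is bonded to C7, to O8 and to its methyl group. As drawn, C7-S6 forms and C9-O8 breaks. C3-C9 rises to a double bond, C7-C3 drops to a double bond, and O8-S6 rises to a double bond. At the transition state the reacting atoms form a ring of five atoms.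

The forecaster reasoned that a weak oxygen-sulfur single bond would give way to a strong sulfur-oxygen double bond, so the step should be strongly downhill. It reasoned that the para-methoxyphenyl group on C9 would stabilize the partial positive charge developing on that carbon during the loosening of the carbon-oxygen bond. The forecaster argued that large, soft sulfur could begin its new bond at considerable distance. It judged that the bond breaking at C9 would be only modestly advanced. The forecaster concluded that the barrier should be low and the transition state early. It pictured the carbon-oxygen bond clearly stretched and the sulfur-carbon contact still far longer than its final value.

Geometry comes first, and with it the breaking bond. The path opens with a C9-O8 distance of 1.44 Å at the reactant end of the path. Next comes a C9-O8 distance of 2.05 Å at the transition state. The forecast of 1.95 Å for C9-O8 is 0.10 Å shorter than the calculated value and counts as a hit.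

The sulfur side is the second question. The path closes with a C7-S6 distance of 1.86 Å at the product end of the path. The optimised saddle structure on the way there has a C7-S6 distance of 2.53 Å at the transition state. The forecast of 2.45 Å for C7-S6 is 0.08 Å shorter than the calculated value and counts as a hit.

The energies are the next matter. Energies are given in electronic energy at ωB97M-V/def2-TZVP//B3LYP-D3(BJ)/def2-SVP in the gas phase and a barrier is counted from the minimum at the reactant end of the path, unless something else is named. Over the whole step the calculation has a reaction energy of -3.4 kcal/mol in electronic energy between the minima at the two ends of the path at ωB97M-V/def2-TZVP//B3LYP-D3(BJ)/def2-SVP in the gas phase. The climb comes out as a 21.7 kcal/mol barrier in electronic energy above the minimum at the reactant end of the path at ωB97M-V/def2-TZVP//B3LYP-D3(BJ)/def2-SVP in the gas phase. The blind forecast of 16.0 kcal/mol for the barrier in electronic energy above the minimum at the reactant end of the path at ωB97M-V/def2-TZVP//B3LYP-D3(BJ)/def2-SVP in the gas phase lies 5.7 kcal/mol under the calculated value.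

That leaves the position of the transition state on the path, and for this the electronic structure is needed. The charges are IAO charges and the bond orders are of Wiberg's kind, in the IAO basis, at B3LYP-D3(BJ)/def2-SVP. The two bonds drawn as forming and breaking appear as C7-S6 with a bond order of 0.25 at the transition state and C9-O8 with a bond order of 0.36. The three remaining bonds of the ring appear as C3-C9 with a bond order of 1.36, O8-S6 with a bond order of 1.15 and C7-C3 with a bond order of 2.41.

The two atoms of the sulfur-oxygen link can be followed as well. Oxygen starts with a charge of -0.51 e on O8 at the reactant end of the path and arrives at a charge of -0.68 e on O8 at the transition state. Sulfur starts with a charge of 0.32 e on S6 at the reactant end of the path and arrives at a charge of 0.63 e on S6 at the transition state.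

Now the progress of each bond. C7-S6 has covered 32% of the way to its product bond order. For the breaking bond, C9-O8 has covered 62% of the way to its product bond order. On average the two forming and breaking bonds stand at 47% of their change in bond order. At the transition state, C9-O8 is further along than C7-S6. As for the sequence, along the path C9-O8 changes before C7-S6. The path has a single stage. The blind forecast that the transition state would be early does not hold: this is a central transition state.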